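`C/[CH:7]=[CH:6]/[CH:1]=[CH2:5].CCC[CH:8]=[O:3]`

Every aldehyde in this series carries one hydrogen and one variable group on its carbonyl carbon C8, with the carbonyl oxygen O3 bound to that same carbon. The partner is the same diene throughout, `C/[CH:7]=[CH:6]/[CH:1]=[CH2:5]`, which bears a methyl group on C7 and ends in a methylene carbon at C5. The propyl member serves as the drawn example: `C/[CH:7]=[CH:6]/[CH:1]=[CH2:5].CCC[CH:8]=[O:3]>>CCC[C@H:8]1[CH2:5][CH:1]=[CH:6][C@@H:7](C)[O:3]1`.

C5-C8 forms and C7-O3 forms. These two new bonds join the diene and the aldehyde through the atoms C5, C1, C6, C7, O3 and C8, and the drawn product `CCC[C@H:8]1[CH2:5][CH:1]=[CH:6][C@@H:7](C)[O:3]1` contains a ring of six atoms. In the drawing, C1-C6 rises to a double bond, while C5-C1, C6-C7 and C8-O3 each drop to a single bond. At the transition state of every member, the reacting atoms form a ring of six atoms.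

The members differ only in the group on C8, and that group is attached directly to a reacting atom. All five groups are bound to C8 through carbon, and they can be sorted by what that carbon bears. The propyl group of `CCC[CH:8]=[O:3]` attaches through a methylene carbon at the head of a plain alkyl chain. In `[O:3]=[CH:8]C(F)F`, the attached carbon of the difluoromethyl group bears two fluorines and one hydrogen. In `CC(=O)OC[CH:8]=[O:3]`, the acetoxymethyl group attaches through a methylene carbon bearing one oxygen, and that oxygen belongs to an ester. The remaining two groups are five-membered rings. The oxazol-2-yl ring of `[O:3]=[CH:8]c1ncco1` attaches through a carbon that lies between ring oxygen and ring nitrogen and is doubly bound to that nitrogen. The 1,3-dioxolan-2-yl ring of `[O:3]=[CH:8]C1OCCO1` attaches through a carbon with single bonds to two ring oxygens. Four of the five groups thus place heteroatoms on the carbon next to C8, and the propyl group alone places only carbon and hydrogen there.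

What would the structures alone lead one to expect? The forecaster reasoned that the barrier would depend mainly on how low the group pushes the empty orbital of the carbonyl. The forecaster expected that the two fluorines of the difluoromethyl group would pull strongly on the carbonyl and give the lowest barrier. The forecaster expected that the oxazol-2-yl ring would come second because its carbon-nitrogen double bond should both withdraw density and extend conjugation. The forecaster judged that the 1,3-dioxolan-2-yl group would come third because its two oxygens should withdraw inductively without conjugation. The forecaster thought that the acetoxymethyl group would withdraw more weakly and come fourth. The forecaster expected that the propyl group would act as a plain alkyl donor and give the highest barrier.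

What follows is electronic energy at ωB97M-V/def2-TZVP on geometries from B3LYP-D3(BJ)/def2-SVP in the gas phase, with each barrier counted from the separated molecules, wherever nothing else is named. The blind forecast that the barriers would rise in the order the difluoromethyl member, the oxazol-2-yl member, the 1,3-dioxolan-2-yl member, the acetoxymethyl member and the propyl member does not hold: in rising order of the barrier in electronic energy above the separated molecules at ωB97M-V/def2-TZVP//B3LYP-D3(BJ)/def2-SVP in the gas phase: the difluoromethyl member, 15.9 kcal/mol, and the 1,3-dioxolan-2-yl member, 16.4 kcal/mol, about the same; the oxazol-2-yl member, 19.2 kcal/mol, and the acetoxymethyl member, 20.1 kcal/mol, about the same; the propyl member, 23.8 kcal/mol. The calculation spans a range of 7.9 kcal/mol between the lowest and the highest value of the barrier in electronic energy above the separated molecules at ωB97M-V/def2-TZVP//B3LYP-D3(BJ)/def2-SVP in the gas phase in the series.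

The quantity to set beside these numbers is the energy of the whole reaction, from the two separate molecules to the ring. In rising order of the reaction energy in electronic energy between the separate, relaxed molecules of the two sides at ωB97M-V/def2-TZVP//B3LYP-D3(BJ)/def2-SVP in the gas phase: the difluoromethyl member, -35.2 kcal/mol; the 1,3-dioxolan-2-yl member, -33.7 kcal/mol; the acetoxymethyl member, -29.7 kcal/mol, and the oxazol-2-yl member, -29.5 kcal/mol, about the same; the propyl member, -28.0 kcal/mol. Does the reaction energy go along with the barrier here?

Among the five members, in every pair that differs in both, the lower barrier in electronic energy above the separated molecules at ωB97M-V/def2-TZVP//B3LYP-D3(BJ)/def2-SVP in the gas phase goes with the lower reaction energy between the separate, relaxed molecules of the two sides.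

The geometry of the transition state comes next, with the distance C5-C8. In rising order of the length of C5-C8 at the transition state: the 1,3-dioxolan-2-yl member, 1.98 Å, and the difluoromethyl member, 1.99 Å, and the acetoxymethyl member, 2.01 Å, and the propyl member, 2.01 Å, about the same; the oxazol-2-yl member, 2.05 Å. For the other new bond, the optimised structures have a C7-O3 distance of 2.07 Å at the transition state of the propyl member, a C7-O3 distance of 2.16 Å at the transition state of the difluoromethyl member and a C7-O3 distance of 2.10 Å at the transition state of the acetoxymethyl member. The remaining two members show a C7-O3 distance of 2.01 Å at the transition state of the oxazol-2-yl member and a C7-O3 distance of 2.16 Å at the transition state of the 1,3-dioxolan-2-yl member. And the C7-O3 distances at the transition state?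

Among the five members, in six of the seven pairs that differ in both, the lower barrier in electronic energy above the separated molecules at ωB97M-V/def2-TZVP//B3LYP-D3(BJ)/def2-SVP in the gas phase goes with the longer C7-O3 distance at the transition state, in the other one with the shorter; in one further pair the barrier differs though that distance does not.

The bond orders at the transition state come next. The bond orders are of Wiberg's kind, in the IAO basis, at B3LYP-D3(BJ)/def2-SVP. Starting from the alkyl group, C5-C8 has covered 49% of the way to its product bond order at the transition state of the propyl member, and C7-O3 has covered 34% of the way to its product bond order. With two fluorines in the group, C5-C8 has covered 48% of the way to its product bond order at the transition state of the difluoromethyl member, and C7-O3 has covered 29% of the way to its product bond order. The ring that contains nitrogen gives this account: C5-C8 has covered 47% of the way to its product bond order at the transition state of the oxazol-2-yl member, and C7-O3 has covered 38% of the way to its product bond order. For two further members, at the transition state of the 1,3-dioxolan-2-yl member, C7-O3 is less advanced than C5-C8, and C5-C8 is further along than C7-O3 at the transition state of the acetoxymethyl member.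

The place of each transition state on the path is a separate question. The transition state of the difluoromethyl member is early, and the transition state of the 1,3-dioxolan-2-yl member is early. For the remaining three, the transition state of the propyl member is central, the transition state of the acetoxymethyl member is central and the transition state of the oxazol-2-yl member is central.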